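`CCC[NH2+:3][BH3-:8].C1CC1[CH:5]=[O:6]>>CCC[NH:3][BH2:8].C1CC1[CH2:5][OH:6]`

`C1CC1[NH2+:3][BH3-:8].C1CC1[CH:5]=[O:6]>>C1CC1[NH:3][BH2:8].C1CC1[CH2:5][OH:6]`

One class holds both reactions shown: taken from left to right as drawn, either one is a transfer of two hydrogens from an amine borane to a carbonyl group.

The single change between the two structures is the group on N3: an open propyl chain in the propyl member, a three-membered carbon ring in the cyclopropyl member. On the left-hand side of each reaction stand two molecules. One is an amine borane, in which N3 is drawn with a positive formal charge and carries H3, a second hydrogen and the varied group, while B8 is drawn with a negative formal charge and carries H8. The other is cyclopropanecarbaldehyde, the partner in both members, with C5 double-bonded to O6. The right-hand side also holds two molecules: a neutral compound of N3 and B8, and cyclopropylmethanol. The right-hand side has two new bonds, H3-O6 and H8-C5, both in the alcohol. H3-N3 is lost, and B8-H8 is lost. C5-O6 drops to a single bond. The formal charges on N3 and B8 are gone. On each side the varied group is bonded directly through carbon to N3, an atom whose bonds change. It stands in a separate molecule from C5 and O6 on each side.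

A difference of 1.0 kcal/mol or less is too close to call; above that, the lower reaction energy is the more negative or less positive one; a reaction energy is, for both members, the difference between the separate, relaxed molecules of the two sides, left-hand side subtracted from right-hand side; the structures of reactants and products were optimised once, in the gas phase, and both media use them; the reaction energies compared are electronic ones, from the single level B3LYP-D3(BJ)/def2-SVP.

In the gas phase the reaction energy of the propyl member is -17.4 kcal/mol and that of the cyclopropyl member -18.0 kcal/mol; with a difference of 0.6 kcal/mol no lower member is named.

In a conductor-like polarizable continuum model of toluene the propyl member shows a reaction energy of -12.4 kcal/mol, the cyclopropyl member one of -13.9 kcal/mol; the difference comes to 1.5 kcal/mol, and the lower value belongs to the cyclopropyl member.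

Run the cyclopropyl member's reaction forwards and the propyl member's backwards, on paper: the energy of that exchange is the cyclopropyl member's reaction energy less the propyl member's.

As the medium changes, the propyl member's reaction energy shifts by +5.0 kcal/mol, the cyclopropyl member's by +4.1 kcal/mol; the difference reads -0.6 kcal/mol in the gas phase and -1.5 kcal/mol in the conductor-like model of toluene and so changes by 0.9 kcal/mol.

In this class, where 271 pairs of 249 reactions are counted, a reaction energy shifts by 5.8 kcal/mol in the median, a difference by 0.4 kcal/mol (sizes only); eight in ten differences change by 0.7 kcal/mol at most; of 198 pairs with a lower member in the gas phase, that member is still the lower in the conductor-like model of toluene in 190, the other one in none, and the call is too close in 8; the pairs counted for the class include this pair.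

On a further pair from this class, estimate the difference in the conductor-like model of toluene by the one in the gas phase; eight times out of ten the two lie within 0.7 kcal/mol; the lower member stays the lower in 190 of 198 pairs that can be ranked; single reaction energies are shifted at least twice as much, 5.8 kcal/mol against 0.4 kcal/mol in the median; what is measured is the change of medium, not the error of the continuum model.

In this pair the difference changes by 0.9 kcal/mol, outside the rule's 0.7 kcal/mol; the call is too close in the gas phase; in the conductor-like model of toluene the lower reaction energy belongs to the cyclopropyl member.

How often such an estimate holds was counted on some computed cases of the class; for further cases it may hold less often.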